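The question is what barrier the step `C[BH-:7](C)[O+:4]=[C:6](c1ccco1)C1CC1>>C[B:7](C)[O:4][C@H:6](c1ccco1)C1CC1` has to pass and what its transition state looks like.

The forecaster could see the structures, the bonds that change, the level, the medium and what was asked; it could see no number of the calculation. As drawn, from left to right, this step is a hydride shift from boron to carbon in the Lewis adduct of a borane and a carbonyl compound. In the reactant `C[BH-:7](C)[O+:4]=[C:6](c1ccco1)C1CC1`, B7 bears a formal negative charge, two methyl groups and H7, and it is bound to O4. O4 bears a formal positive charge and is drawn with a double bond to C6. C6 carries a furan ring and a cyclopropyl ring. In the product `C[B:7](C)[O:4][C@H:6](c1ccco1)C1CC1`, the former H7 stands on C6, B7 keeps its two methyl groups and its bond to O4, and the formal charges are gone. H7-C6 forms, B7-H7 breaks and C6-O4 drops to a single bond.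

From these structures the forecaster pictured C6 as a cationic center toward which the hydride would move. It reasoned that the furan ring would spread the positive charge of that carbon and that the cyclopropyl ring would do the same through its bent bonds. The forecaster argued that both rings would make C6 less electrophilic and raise the barrier somewhat. It expected the two methyl groups on boron to release electrons and weaken the hold on the hydride, which should help the transfer. The forecaster judged the height of the barrier by balancing these effects against each other.

For the transition state the forecaster reasoned that a charge-separated species would collapse into a neutral one and that the product side should lie below the reactant. It concluded that so strongly downhill a step should have an early transition state. The forecaster thought the reacting atoms would already be held in place by the bond between B7 and O4. It expected the bond between boron and H7 to be stretched only modestly from its normal length and the new bond to C6 to be still long. The forecaster pictured H7 between B7 and C6 at roughly similar distances and expected B7-H7 to be somewhat the shorter of the two.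

Now the calculation takes over, and the energies come first. Here the level is ωB97M-V/def2-TZVP//B3LYP-D3(BJ)/def2-SVP in the gas phase, energies are told in electronic energy and a barrier is measured from the minimum at the reactant end of the path, save where something else is named. On the form of the path, the path has a single stage. The step shows a reaction energy that comes to -36.7 kcal/mol in electronic energy between the minima at the two ends of the path at ωB97M-V/def2-TZVP//B3LYP-D3(BJ)/def2-SVP in the gas phase. The climb comes out as a 12.2 kcal/mol barrier in electronic energy above the minimum at the reactant end of the path at ωB97M-V/def2-TZVP//B3LYP-D3(BJ)/def2-SVP in the gas phase. The blind forecast of 9.0 kcal/mol for the barrier in electronic energy above the minimum at the reactant end of the path at ωB97M-V/def2-TZVP//B3LYP-D3(BJ)/def2-SVP in the gas phase proved 3.2 kcal/mol too low.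

Next comes the geometry, and the bond that breaks is the one to read now. The optimised structures give a B7-H7 distance of 1.23 Å at the reactant end of the path and a B7-H7 distance of 1.29 Å at the transition state. The forecast of 1.38 Å for B7-H7 proved 0.09 Å too long, which counts as a hit.

The bond that forms is the next question. The optimised structures give an H7-C6 distance of 1.10 Å at the product end of the path and an H7-C6 distance of 1.83 Å at the transition state. The forecast of 1.42 Å for H7-C6 proved 0.41 Å too short.

The saddle point has a single imaginary frequency of 361i cm-1. In that motion, of the stretching of the two forming and breaking bonds in the imaginary mode, H7-C6 makes up 96%, and of the stretching of the two forming and breaking bonds in the imaginary mode, B7-H7 makes up 4%.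

What remains is the electronic picture of the saddle point. For these quantities, the charges are IAO charges and the bond orders are of Wiberg's kind, in the IAO basis, at B3LYP-D3(BJ)/def2-SVP. Along the shift the migrating atom shows a charge of -0.07 e on H7 at the reactant end of the path and then a charge of -0.01 e on H7 at the transition state. The atom it leaves shows a charge of 0.07 e on B7 at the reactant end of the path and then a charge of 0.15 e on B7 at the transition state. The atom it goes to shows a charge of 0.36 e on C6 at the reactant end of the path and then a charge of 0.39 e on C6 at the transition state. The two drawn bonds of the shift have a bond order of 0.15 for H7-C6 and a bond order of 0.71 for B7-H7. Around O4 the saddle point has a bond order of 1.24 for C6-O4 and a bond order of 0.61 for B7-O4.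

How far have the bonds come? H7-C6 has covered 16% of the way to its product bond order, and B7-H7 has covered 24% of the way to its product bond order. On average the two forming and breaking bonds stand at 20% of their change in bond order. The blind forecast that the transition state would be early holds: the saddle point is early.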